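Start with the bonds that have to be made and broken, and read them off the labels of this reaction: `C=[CH:1][O:6][C:2](=O)[NH:7]C>>C=[CH:1][NH:7]C.O=[C:2]=[O:6]`. A class here gathers steps in which the same bonds change; in this step a carbon-nitrogen bond forms, a carbon-nitrogen bond breaks, a carbon-oxygen bond breaks and a carbon-oxygen single bond becomes a double bond; its fellow members are steps that start from one molecule, from two public data sets, recomputed here. Of a structure only the changing bonds, and which of them have an atom in common, decide on membership; 10 non-hydrogen atoms is the largest member's size. Which bonds are they, by label? N7-C1 forms, joining the nitrogen to the vinyl carbon. C1-O6 breaks, which takes the vinyl group off the oxygen. C2-N7 breaks, which parts the nitrogen from the carbonyl carbon. C2-O6 rises to a double bond. What are you looking at on the left of the arrow? The reactant `C=[CH:1][O:6][C:2](=O)[NH:7]C` is a carbamate, with one chain of atoms running C1, O6, C2, N7. C1 is a vinyl carbon: it bears one hydrogen and a double bond to a terminal methylene. C2 bears a doubly bonded oxygen as well as O6 and N7. N7 bears a hydrogen and a methyl group. And on the right? You now have two molecules. N7 bears the vinyl group, in the amine `C=[CH:1][NH:7]C`, and C2 bears two double bonds to oxygen, in carbon dioxide `O=[C:2]=[O:6]`. Where do the reacting atoms meet? At the saddle point, C1, O6, C2 and N7 form a ring of four atoms. The geometries come from B3LYP-D3(BJ)/def2-SVP; the barriers, electronic energies in the gas phase, count from the minimum at the reactant end of the path. Between M06-2X/def2-TZVP and ωB97M-V/def2-TZVP this step's barrier moves by -2.9 kcal/mol: from 57.7 kcal/mol to 54.8 kcal/mol. For that change the class's median is -2.5 kcal/mol over 128 steps computed alike; eight of ten lie between -3.8 kcal/mol and -1.5 kcal/mol; this step lies inside that span. With the median of the class added, the barrier at M06-2X/def2-TZVP met the one at ωB97M-V/def2-TZVP within 1.3 kcal/mol in eight of ten or more of the counted steps; the same sum and allowance serve for a next step computed alike. This step itself: 57.7 kcal/mol at M06-2X/def2-TZVP against 54.8 kcal/mol at ωB97M-V/def2-TZVP, 2.9 kcal/mol apart; with the median added 55.2 kcal/mol, 0.4 kcal/mol apart: within the allowance. This step is itself among the 128 steps counted.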